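`O=[N+]([O-])c1ccc([C:3]#[N+:1][O-:8])cc1.COC[CH:6]=[CH2:7]>>COC[C@H:6]1[O:8][N:1]=[C:3](c2ccc([N+](=O)[O-])cc2)[CH2:7]1`

`O=[N+]([O-])c1ccc([C:3]#[N+:1][O-:8])cc1.CS[CH:6]=[CH2:7]>>CS[C@@H:6]1[O:8][N:1]=[C:3](c2ccc([N+](=O)[O-])cc2)[CH2:7]1`

Read from left to right, both reactions drawn here are of one class: each is a 1,3-dipolar cycloaddition of a nitrile oxide to an alkene.

The single change between the two structures is the group on C6: the methoxymethyl member carries a methoxymethyl group there, the methylthio member a methylthio group. The rest of the drawings is shared. The nitrile oxide is the same molecule in both members: a benzene ring with a nitro group and, para to it, the chain C3, N1, O8. C3 is triple-bonded to N1, N1 bears the formal positive charge, and O8 bears the formal negative charge. The partner in each member is a terminal alkene with a double bond between C6 and C7. C7 is a bare methylene end. C6 has one hydrogen and the varied group. In the methoxymethyl member a methylene carbon links C6 to the ether oxygen, and a methyl group ends the chain. In the methylthio member the sulfur is bonded to C6 directly, and the methyl group stands on sulfur. Either way the group sits on an atom that gains a bond. Two bonds form in both members: C3-C7 and O8-C6. C3-N1 drops to a double bond and C7-C6 drops to a single bond. No bond breaks as drawn. Each product has a five-membered ring of O8, N1, C3, C7 and C6, with a double bond between N1 and C3. The nitrophenyl ring is on C3.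

All barriers here are electronic energies from one level, B3LYP-D3(BJ)/def2-SVP; which barrier is the lower is said only for gaps over 1.0 kcal/mol; one set of geometries, from the gas phase, serves both media; a barrier means, for both members, the height above the separated molecules.

In the gas phase the calculation gives 6.0 kcal/mol for the methoxymethyl member and 4.5 kcal/mol for the methylthio member; between the two lies a gap of 1.5 kcal/mol, the methylthio member being the lower.

In a conductor-like polarizable continuum model of toluene one finds a barrier of 7.0 kcal/mol for the methoxymethyl member and of 5.6 kcal/mol for the methylthio member: the methylthio member has the lower barrier, by 1.4 kcal/mol.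

With the change of medium the methoxymethyl member's barrier moves by +1.0 kcal/mol and the methylthio member's by +1.1 kcal/mol; the gap between the two, counted as the methylthio member's barrier less the methoxymethyl member's, changes from -1.5 kcal/mol to -1.4 kcal/mol, by 0.1 kcal/mol.

With 781 pairs of 884 reactions of this class counted, a barrier's move has a median size of 0.9 kcal/mol, a gap's move one of 0.2 kcal/mol, and eight of ten gaps move by no more than 0.4 kcal/mol; the order that is called in the gas phase, in 445 pairs, stands in the conductor-like model of toluene in 420, is turned round in none and is too close to call in 25; this pair is one of those counted.

When a further pair of the class is taken up, carry the gap over from the gas phase to the conductor-like model of toluene unchanged and allow 0.4 kcal/mol, which covers eight cases of ten; a single barrier is another matter: its median move, 0.9 kcal/mol, is at least twice the gap's, 0.2 kcal/mol; how true the continuum model is lies outside these numbers.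

This pair's own move of the gap, 0.1 kcal/mol, lies within the 0.4 kcal/mol that covers eight cases of ten; the order of the two holds, with the methylthio member the lower in the gas phase as in the conductor-like model of toluene.

How often such an estimate holds was counted on some computed cases of the class; for further cases it may hold less often.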